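Start with the groups that sit on and next to the reacting atoms in the drawing: `CC(C)[N+:5](=[CH2:6])[CH-:8][CH:4]=[C:2](C)[CH3:10]>>CC(C)[N:5]([CH3:6])/[CH:8]=[CH:4]\[C:2](C)=[CH2:10]`. As drawn, from left to right, this step is a [1,6] shift of hydrogen from a methyl group, cis to the dipole on the far carbon of the vinyl group, to the methylene end of a vinyl azomethine ylide, giving an N-methyl-1-aminodiene. What do you see in the reactant `[CH2:6]=[N+:5]([CH-:8][CH:4]=[C:2](C)[CH3:10])C(C)C`? Nitrogen N5 carries an isopropyl group and a formal positive charge, and it is double-bonded to the methylene carbon C6. Its third neighbour is C8, which bears one hydrogen and the formal negative charge. C8 is joined to C4, and C4 is double-bonded to C2, which carries two methyl groups. One of these methyl groups is C10, and it holds the hydrogen H10. Which bonds change? H10-C10 breaks and H10-C6 forms. C10-C2 rises to a double bond, and so does C4-C8. C2-C4 drops to a single bond, and N5-C6 drops to a single bond as well. What is new in the product `[CH2:10]=[C:2](C)/[CH:4]=[CH:8]\[N:5]([CH3:6])C(C)C`? It has no formal charges, N5 now bears C6 as a methyl group, and C10 is now a terminal methylene carbon. Counted from the reactant at its lowest located minimum: electronic energies, gas phase, geometries from B3LYP-D3(BJ)/def2-SVP throughout. This step's barrier reads 9.2 kcal/mol at B3LYP/def2-SVP and 7.0 kcal/mol at B3LYP-D3(BJ)/def2-SVP, a move by -2.2 kcal/mol. Over 127 steps of the class, computed alike, that change has a median of -1.5 kcal/mol; its middle eight tenths run from -2.2 kcal/mol to -0.2 kcal/mol: this step lies at the lower edge of that span. With the median of the class added, the barrier at B3LYP/def2-SVP met the one at B3LYP-D3(BJ)/def2-SVP within 1.3 kcal/mol in eight of ten or more of the counted steps; the same sum and allowance serve for a next step computed alike. Before anything is added, this step's two barriers stand 2.2 kcal/mol apart; with the median added the sum reads 7.7 kcal/mol and misses by 0.7 kcal/mol: within the allowance. This step is itself among the 127 steps counted.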